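`C[C:1](=[S:3])[O:4][c:2]1ccccc1-c1ccoc1`

A methyl group sits on C1, and a furan ring sits on a ring carbon next to C2, in the step `C[C:1](=[S:3])[O:4][c:2]1ccccc1-c1ccoc1>>C[C:1]([S:3][c:2]1ccccc1-c1ccoc1)=[O:4]`.

The step drawn here, read from left to right, is a 1,3 shift of an aryl group from oxygen to sulfur in O-aryl thiono compounds.

Reactant and product are isomers, built from the same atoms joined in a different way. The reactant is a thiono ester: C1 has a double bond to S3 and a single bond to O4. S3 has C1 as its sole partner, while O4 has two partners, C1 and C2. C2 belongs to a benzene ring of six carbons, and the ring neighbour on its other side bears a hydrogen. The furan ring has five atoms, one of them oxygen, and the carbon that joins it to the benzene ring has no bond to that oxygen. A single bond between two ring carbons links the two rings, and the benzene end of that link stands directly beside C2. The product is a thioester: O4 has C1 as its sole partner, and S3 has two partners, C1 and C2. C1, with its methyl group and O4, forms an acetyl group on S3. C2-S3 is the new bond. C2-O4 breaks in the same step. O4-C1 rises to a double bond, and C1-S3 drops to a single bond.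

A reaction energy is the difference between the reactant and the product, each at its lowest located minimum; electronic energies in the gas phase are used throughout; both levels are run on one set of geometries, from B3LYP-D3(BJ)/def2-SVP. This step's reaction energy reads -9.5 kcal/mol at M06-2X/def2-TZVP and -11.0 kcal/mol at ωB97M-V/def2-TZVP; the shift is -1.5 kcal/mol. For this class (253 counted steps), the shift has a median of -1.2 kcal/mol, eight of ten from -1.5 kcal/mol to -1.1 kcal/mol; this step, one of those counted, lies at the lower end of that span. For a further step of this class, the class's rule gives that step's reaction energy at ωB97M-V/def2-TZVP as the one at M06-2X/def2-TZVP less 1.2 kcal/mol, give or take 0.3 kcal/mol (how far that span reaches from its median); that margin is on the change of level alone. Applied to this step, the rule turns -9.5 kcal/mol into -10.7 kcal/mol (less 1.2 kcal/mol), against -11.0 kcal/mol at ωB97M-V/def2-TZVP, 0.3 kcal/mol away, inside the margin; without the median shift the two values lie 1.5 kcal/mol apart.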